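`C[C:6]1=[CH:1][CH2:3][N:9]=[N:4][C@H:2]1C`

What becomes of the bonds C3-N9 and C2-N4 in this step, and which bonds are made? Here is the reaction: `C[C:6]1=[CH:1][CH2:3][N:9]=[N:4][C@H:2]1C>>C/[C:6]([CH:1]=[CH2:3])=[CH:2]/C.[N:9]#[N:4]`.

As drawn, from left to right, this step is a retro-Diels-Alder loss of dinitrogen from a 3,6-dihydropyridazine to a diene.

Start with the reactant, `C[C:6]1=[CH:1][CH2:3][N:9]=[N:4][C@H:2]1C`: a six-membered ring of C6, C1, C3, N9, N4 and C2. What sits at the reacting atoms? C3 carries two hydrogens, C1 carries one hydrogen, and C6 carries a methyl group. C2 carries one hydrogen and a methyl group, and it is a stereocentre. C3-N9 and C2-N4 both break, and no new link between atoms is made. What do the other ring bonds do? C3-C1 rises to a double bond, C6-C2 rises to a double bond, C1-C6 drops to a single bond, and N4-N9 rises to a triple bond. You are left with dinitrogen, `N#N`, and the open diene `[CH2:3]=[CH:1]/[C:6](C)=[CH:2]\C`, whose methyl group on C2 stands cis to the arm through C1.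

The structures are the gas-phase ones throughout, and a solvent model is laid on them in single-point calculations; a barrier is counted from the reactant at its lowest located minimum; the level is B3LYP-D3(BJ)/def2-SVP throughout, and the kind of energy is electronic. This step's barrier stands at 13.8 kcal/mol in the gas phase and at 16.1 kcal/mol in a conductor-like polarizable continuum model of acetonitrile, and the shift is +2.3 kcal/mol. Across the 345 steps counted in this class, the median of the shifts is +1.9 kcal/mol, and +0.8 kcal/mol to +2.3 kcal/mol is the span of eight in ten; this step belongs to those counted and lies at the upper edge of that span. For a further step that belongs to this class, add 1.9 kcal/mol to the value in the gas phase, and the result estimates that step's barrier in the conductor-like model of acetonitrile, plus or minus 1.1 kcal/mol, the farthest that the span runs from its median; the margin is on the shift alone, not on how true the continuum model is; more than half of the median shift is margin here (1.1 kcal/mol of 1.9 kcal/mol): the direction carries to a further step, the size much less so. Taking this step as the case, 13.8 kcal/mol plus 1.9 kcal/mol is 15.7 kcal/mol; the calculation in the conductor-like model of acetonitrile gives 16.1 kcal/mol, and that leaves 0.4 kcal/mol, inside the margin; without the 1.9 kcal/mol of the rule the gap is 2.3 kcal/mol.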